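The forecaster had the two drawn structures, the list of bonds that change, and the name of the method. It had no geometry, no energy and no bond order from the calculation. The starting imine is `[H]/N=[CH:9]\[C:3](C)(C)[CH:2]=[CH2:4]` and the product is `[H]/N=[CH:9]\[CH2:4][CH:2]=[C:3](C)C`.

Reading the drawings is simple enough. The imine carbon C9 sits on C3, a carbon that also carries two methyl groups and the vinyl group. In the product C9 sits on C4, the former end of the vinyl group, now a methylene. So C3-C9 breaks and C4-C9 forms. C3-C2 rises to a double bond. C4-C2 drops to a single bond. The reacting atoms C9, C3, C2 and C4 form a ring of four atoms at the transition state.

The forecaster reasoned that a carbon group wandering across an allyl unit would pass through a stretched arrangement, weakly bound to both ends. It expected the two methyl groups on C3 to stabilise the allyl fragment, and it expected the imine carbon to spread spin onto nitrogen. The forecaster argued that both effects should bring the barrier below that of an unsubstituted case. For the geometry the forecaster pictured both partial bonds as long. It expected C4-C9 to be the longer of the two, since the bond to the substituted end should break further before the unsubstituted end is engaged. The forecaster judged that the two distances would still be close to each other, and it concluded that the transition state would be central.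

Now to the optimised saddle point, which has a single imaginary frequency of 725i cm-1. The old bond comes up for inspection at once: it starts as C3-C9 at 1.52 Å at the reactant end of the path, and the saddle point has C3-C9 at 2.18 Å at the transition state. On this distance, the forecast of 2.20 Å for C3-C9 came out 0.02 Å too long, which counts as a hit. The new bond is found as C4-C9 at 2.18 Å, on its way to C4-C9 at 1.52 Å at the product end of the path. The blind forecast of 2.35 Å for C4-C9 at the transition state came out 0.17 Å too long. Side by side, C4-C9 at the transition state, 2.18 Å, and C3-C9, 2.18 Å, are about the same.

Lengths alone say nothing about how much bonding is left, and for that a convention is needed: the charges are IAO charges and the bond orders are of Wiberg's kind, in the IAO basis, at B3LYP-D3(BJ)/def2-SVP. The saddle point shows C3-C9 with a bond order of 0.30 at the transition state and C4-C9 with a bond order of 0.32. The allyl backbone has C3-C2 with a bond order of 1.22 and C4-C2 with a bond order of 1.27. Counted as progress, C3-C9 stands at 71% of its change in bond order, while C4-C9 stands at 31% of its change in bond order. As for the sequence, along the path C3-C9 changes before C4-C9, and the path has a single stage. For the pair of bonds, the two forming and breaking bonds have made 51% of their change in bond order on average at the transition state. Where the saddle point lies on the path: the blind forecast that the transition state would be central holds: the transition state is central.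

The charges tell how the migrating carbon and its landing site look on the way. C9 carries 0.05 e on C9 at the reactant end of the path and 0.11 e on C9 at the transition state. C4 carries -0.30 e on C4 at the reactant end of the path and -0.40 e on C4 at the transition state.

What remains is the cost. For the energies, what follows is electronic energy at ωB97M-V/def2-TZVP on geometries from B3LYP-D3(BJ)/def2-SVP in the gas phase wherever nothing else is named, with each barrier counted from the minimum at the reactant end of the path. The two ends of the path are separated by a -2.0 kcal/mol reaction energy in electronic energy between the minima at the two ends of the path at ωB97M-V/def2-TZVP//B3LYP-D3(BJ)/def2-SVP in the gas phase. The climb to the four-membered saddle point comes out as an 81.4 kcal/mol barrier in electronic energy above the minimum at the reactant end of the path at ωB97M-V/def2-TZVP//B3LYP-D3(BJ)/def2-SVP in the gas phase. Against that figure, the blind forecast of 42.0 kcal/mol for the barrier in electronic energy above the minimum at the reactant end of the path at ωB97M-V/def2-TZVP//B3LYP-D3(BJ)/def2-SVP in the gas phase came out 39.4 kcal/mol too low.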